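Which groups sit on or next to the reacting atoms in `C1CC1[N+:4](=[CH2:7])[O-:3].CCC[C:2]#[N:8]>>CCC[C:2]1=[N:8][CH2:7][N:4](C2CC2)[O:3]1`? The left-hand molecule, `[CH2:7]=[N+:4]([O-:3])C1CC1`, has a cyclopropyl group on N4. N4 is the middle atom of a three-atom chain: it carries a formal positive charge, is double-bonded to the methylene end C7 and is singly bonded to O3, which carries a formal negative charge. C7 bears two hydrogens beside its link to N4, and O3 is bonded to N4 alone.

What does the other molecule bring? In `CCC[C:2]#[N:8]`, a propyl group sits on C2, and C2 is triply bonded to N8. N8 is the terminal atom of the chain and bears no substituent. The carbon of the propyl group next to C2 is a methylene carbon.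

What does the product look like as drawn? The structure `CCC[C:2]1=[N:8][CH2:7][N:4](C2CC2)[O:3]1` holds a five-membered ring of C2, N8, C7, N4 and O3. The propyl group stays on C2, the cyclopropyl group stays on N4, and C7 keeps its two hydrogens. The product is drawn neutral, with no formal charges.

As drawn, from left to right, this step is a 1,3-dipolar cycloaddition of a nitrone to a nitrile.

Which bonds change as drawn? Two bonds form. C7-N8 forms between the methylene end of the nitrone and the nitrogen of the nitrile. O3-C2 forms between the oxygen of the nitrone and the nitrile carbon that bears the propyl group. No bond breaks as drawn. C7-N4 drops to a single bond. N8-C2, triple in the nitrile, stands double in the product.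

Which atoms end up next to which? Each molecule brings two atoms to the new bonds: C7 and O3 from the nitrone, N8 and C2 from the nitrile. C7 pairs with N8, and O3 pairs with C2. In the product ring, C2 therefore has O3 and N8 as its ring neighbours, with the propyl group as its third substituent. N4 takes no new bond; it stands between C7 and O3 and holds the cyclopropyl group. At the transition state the reacting atoms form a ring of five atoms.

A bond's progress is the share made of its change in Wiberg bond order from end to end of the path; the energies, electronic, in the gas phase, at B3LYP-D3(BJ)/def2-SVP, count from the complex of the two partners. 18.4 kcal/mol is the barrier, -18.1 kcal/mol the reaction energy. At the saddle point C7-N8 measures 2.06 Å (bond order 0.39) and O3-C2 measures 1.88 Å (bond order 0.43).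

40%: so far, on the mean, the two forming bonds have come at the saddle point; over 68 steps of the class, computed alike, the median is 40%, and the middle eight tenths run from 36% to 41%: this step lies at that median. Up to a reaction energy of -16.6 kcal/mol, their median, these steps make up the more downhill half, with saddle points at a median of 39%; the other half at 41%: in this class the bonds have come less far at the saddle points of the more downhill steps; this step is of the more downhill half. Three classes computed alike, in the order of their median reaction energies, each with that median and with the median of how far the bonds have come at its saddle points: 372 steps of the kind a retro-Diels-Alder loss of carbon dioxide from the bicyclic adduct of a 2-pyrone and an alkyne: -53.4 kcal/mol, 39%; this step's own class, 68 steps: -16.6 kcal/mol, 40%; 354 steps of the kind a four-electron ring opening of a 1-azetine: -6.3 kcal/mol, 47%. A next step of this step's class has 4 points to allow for around the class's median: eight of ten or more of its steps keep within that; less far the more downhill that next step is.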